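`CC(C)(c1ccccc1)[C:6]#[CH:7].Cl[B:1](Cl)[Cl:4]`

C6-B1 and C7-Cl4 have to be made and B1-Cl4 has to be broken in `CC(C)(c1ccccc1)[C:6]#[CH:7].Cl[B:1](Cl)[Cl:4]>>CC(C)(c1ccccc1)/[C:6](=[CH:7]/[Cl:4])[B:1](Cl)Cl`. As drawn, from left to right, this step is a haloboration of an alkyne, boron and the halogen adding to one side over four centres.

What are the two molecules? The alkyne `[CH:7]#[C:6]C(C)(C)c1ccccc1` has its triple bond at the end of the chain. C7 carries the one hydrogen of that triple bond, and C6 carries a quaternary carbon with two methyl groups and a six-membered phenyl ring on it. C6 itself has no hydrogen. The other molecule, `Cl[B:1](Cl)[Cl:4]`, is boron trichloride: B1 is bound to three chlorine atoms, and Cl4 is one of them. Neither molecule has a formal charge.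

Which end of the triple bond takes which atom? As drawn, boron goes to the internal carbon C6, next to the quaternary carbon, and chlorine goes to the terminal carbon C7. One molecule of each reactant gives one molecule of product, and no atom is lost.

What is new in the product? In `CC(C)(/[C:6](=[CH:7]/[Cl:4])[B:1](Cl)Cl)c1ccccc1`, C6 bears the boron, which now has two chlorine atoms and this carbon as its three neighbours. C7 bears Cl4 and its hydrogen. C6-C7, a triple bond in the alkyne, is a double bond here, with Cl4 and B1 drawn cis across it.

Both barriers are electronic energies in the gas phase, counted from the separated molecules, on geometries from B3LYP-D3(BJ)/def2-SVP.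

At B3LYP-D3(BJ)/def2-SVP this step's barrier is 14.0 kcal/mol, at B3LYP-D3(BJ)/def2-TZVP 18.9 kcal/mol: a move by +4.9 kcal/mol. Over 87 steps of the class, computed alike, that change has a median of +4.1 kcal/mol; its middle eight tenths run from +2.8 kcal/mol to +5.2 kcal/mol: this step lies inside that span. Take the barrier at B3LYP-D3(BJ)/def2-SVP of a next step computed alike and add the median of its class; the barrier at B3LYP-D3(BJ)/def2-TZVP should lie within 1.3 kcal/mol of that: it held in eight of ten or more of these steps. The bare distance between this step's two barriers is 4.9 kcal/mol; the class's median added gives a sum of 18.1 kcal/mol, 0.8 kcal/mol away: within the allowance. This step is itself among the 87 steps counted.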